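What becomes of this four-membered ring ketone when its ring opens, and how high is the barrier on the way?

Let us read the drawing together: `C[C:7]1=[CH:5][C:8](=O)[C@@H:4]1Oc1ccccc1>>C/[C:7]([CH:5]=[C:8]=O)=[CH:4]/Oc1ccccc1`. On the left, C4 carries a phenoxy group through its oxygen, along with one hydrogen, and it is the one stereocentre of the molecule. One neighbour of C4 is C7, which carries the methyl group. The other neighbour of C4 is C8, the carbonyl carbon. C5 carries one hydrogen and lies between C7 and C8. The ring therefore runs C4, C7, C5, C8 and back to C4, four carbons in all, with a double bond between C7 and C5.

Now the right side. There is no ring left: the same four carbons form an open chain, with the methyl group still on C7 and the phenoxy group still on C4. Walk along that chain from the bonds of the reactant. C8-C4 breaks, and it is the one bond of the drawing that is lost. C8 keeps two neighbours, C5 and its oxygen, and C8-C5 rises to a double bond, so C8 stands between two double bonds: this is the ketene end of the product. C7-C4 rises to a double bond, and C5-C7 drops to a single bond. Count the bonds at each carbon of the chain and you find four every time. No atom bears a formal charge on either side, and no hydrogen changes its place. The stereocentre at C4 is gone in the product, whose drawing places the phenoxy group and the methyl group trans across the C7-C4 double bond.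

How high is the barrier to this reorganisation?

Each number in a solvent rests on single points at the gas-phase geometries, in electronic energy at B3LYP-D3(BJ)/def2-SVP, and is set against the gas phase; the barrier is counted from the minimum at the reactant end of the path; up to 0.5 kcal/mol counts as about the same. The calculation arrives at a barrier of 33.8 kcal/mol in the gas phase for this ring opening. The conductor-like model raises the barrier by 0.9 kcal/mol in acetonitrile and raises it by 0.5 kcal/mol in toluene: the second counts as about the same as in the gas phase. SMD raises the barrier by 1.4 kcal/mol in acetonitrile and raises it by 1.0 kcal/mol in toluene. For each solvent the two continuum models, the conductor-like one and SMD, give barriers within 0.5 kcal/mol of each other. The charges are IAO charges. The labelled atoms are the ring carbons C4, C5, C7 and C8 of the drawn reactant, and at them C8-C4 breaks, C8-C5 and C7-C4 rise to double bonds, and C5-C7 drops to a single bond. The labelled atoms bear 0.12 e more charge, whatever its sign, at the transition state than at the reactant end of the path. Take 100 steps computed alike whose labelled atoms bear over 0.10 e more charge, signs aside, at the transition state: acetonitrile in the conductor-like model lowers the barrier in 64 of them, leaves it about the same in 21 and raises it in 15; this step is among the 15 with the higher barrier; in SMD acetonitrile raises this step's barrier.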